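On seeing `Cc1ccc[n:8]c1.CC(C)[C:4](=[O:1])[O:2][OH:7]>>Cc1ccc[n+:8]([O-:7])c1.CC(C)[C:4]([OH:1])=[O:2]`, the forecaster thought that the lone pair on N8 should attack O7. The step drawn here, read from left to right, is an oxidation of a pyridine at nitrogen to its N-oxide by a peracid. Partner A is `Cc1ccc[n:8]c1`, which bears N8, and partner B is `CC(C)[C:4](=[O:1])[O:2][OH:7]`, which bears O1, O2, C4, O7 and H7.

Partner A is a ring of six atoms with a methyl group on one ring carbon. N8 is its ring nitrogen and holds no hydrogen. Partner B has an isopropyl group on C4, and C4 carries O1 by a double bond and O2 by a single bond. O2 is joined to O7, and O7 holds H7. Reading the two sides against each other, N8-O7 and H7-O1 form; O7-H7 and O7-O2 break. In the acid on the right, O2-C4 rises to a double bond and C4-O1 drops to a single bond.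

The forecaster reasoned that a pyridine nitrogen should be a good nucleophile toward a peracid. It inferred its figure for the barrier from what oxygen transfers to amines should cost. The forecaster expected an exothermic transfer, so the saddle point should come before the product geometry. The new bond from N8 to O7 should still be long there. It expected H7 to stay mostly bonded to O7. H7 should then still stand at some distance from O1. The forecaster concluded that the saddle point should be early because the nitrogen-oxygen bond should be unfinished and the proton should have hardly started to move.

Now to the structure itself. The search for the saddle point ends at a geometry with a single imaginary frequency of 389i cm-1. The bond to nitrogen is the natural place to start, and the optimised structure has N8-O7 measuring 1.81 Å at the transition state. The forecast of 2.00 Å for N8-O7 is 0.19 Å longer than the calculated value. The path then carries this bond to N8-O7 measuring 1.28 Å at the product end of the path.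

The proton's new partner comes next, and the computed saddle point has H7-O1 measuring 1.60 Å at the transition state. The forecast of 1.55 Å for H7-O1 is 0.05 Å shorter than the calculated value and counts as a hit. On the other side of the proton, the path starts from O7-H7 measuring 1.01 Å at the reactant end of the path and reaches O7-H7 measuring 1.01 Å at the transition state. The link between the two peracid oxygens starts from O7-O2 measuring 1.43 Å at the reactant end of the path and reaches O7-O2 measuring 1.90 Å at the transition state.

Lengths alone leave open how far each bond has travelled, so bond orders come in here. In this text by bond order is meant the Wiberg bond order in the IAO basis, by charge the IAO charge, at B3LYP-D3(BJ)/def2-SVP. On the bonds to O7, O7-O2 has covered 54% of the way to its product bond order at the transition state, and N8-O7 has covered 37% of the way to its product bond order. For the proton, H7-O1 has covered 24% of the way to its product bond order, and O7-H7 has covered 1% of the way to its product bond order. The four forming and breaking bonds have made 29% of their change in bond order on average. The blind forecast that the transition state would be early holds: the saddle point is early.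

Two further readings describe the same geometry. The bond order of O7-O2 at the transition state, 0.44, is smaller than that of O7-H7, 0.69. Along the path N8-O7 lags behind O7-O2. What moves in the passage over the saddle can be read from the imaginary mode. Of the stretching of the four forming and breaking bonds in the imaginary mode, O7-O2 makes up 48%; of the stretching of the four forming and breaking bonds in the imaginary mode, N8-O7 makes up 45%.

A chemist then asks where the electrons go. Partner A has given up 0.44 e of charge at the transition state, and partner B has taken up 0.44 e of charge at the transition state. The nitrogen starts with -0.24 e on N8 at the reactant end of the path and moves on to -0.03 e on N8 at the transition state. The oxygen that O7 leaves behind starts with -0.18 e on O2 at the reactant end of the path and moves on to -0.39 e on O2 at the transition state. Which pairing of frontier orbitals has the narrower spacing? The gap from the HOMO of partner B to the LUMO of partner A at B3LYP-D3(BJ)/def2-SVP, 6.9 eV, is larger than the gap from the HOMO of partner A to the LUMO of partner B at B3LYP-D3(BJ)/def2-SVP, 6.5 eV.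

That leaves the cost of the whole operation. Unless something else is named, an energy here is an electronic energy at ωB97M-V/def2-TZVP on geometries from B3LYP-D3(BJ)/def2-SVP in the gas phase and a barrier is counted from the separated molecules. Bending each molecule into its saddle shape has a price. The electronic distortion energy of partner A at B3LYP-D3(BJ)/def2-SVP in the gas phase, 1.3 kcal/mol, is smaller than that of partner B, 31.5 kcal/mol. Against that price stands an electronic interaction energy of -21.4 kcal/mol between the two distorted partners at the transition state at B3LYP-D3(BJ)/def2-SVP in the gas phase. Over the whole step, from the left side to the right, the calculation arrives at a reaction energy of -21.8 kcal/mol between the separate, relaxed molecules of the two sides, in electronic energy at ωB97M-V/def2-TZVP//B3LYP-D3(BJ)/def2-SVP in the gas phase. For the climb itself, the opening figure is an 11.5 kcal/mol barrier above the separated molecules, in electronic energy at B3LYP-D3(BJ)/def2-SVP in the gas phase. The closing figure is a 22.2 kcal/mol barrier above the separated molecules, in electronic energy at ωB97M-V/def2-TZVP//B3LYP-D3(BJ)/def2-SVP in the gas phase. The blind forecast of 16.0 kcal/mol for the barrier in electronic energy above the separated molecules at ωB97M-V/def2-TZVP//B3LYP-D3(BJ)/def2-SVP in the gas phase lies 6.2 kcal/mol under the calculated value.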